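Which bonds change when difluorocarbene reacts with a terminal alkyne, and what barrier does the step have?

In `[F:6][C:7][F:2].CC(C)C(C)(C)[C:9]#[CH:1]>>CC(C)C(C)(C)[C:9]1=[CH:1][C@@:7]1([F:6])[F:2]`, the carbene carbon C7 carries two fluorine atoms, F6 and F2, and no hydrogen, while the alkyne carbons C1 and C9 are the two ends of a triple bond. The step drawn here, read from left to right, is an addition of a singlet carbene to an alkyne (a cyclopropene forms).

As drawn, C7 has two bonds, one to each fluorine atom, and no formal charge. C1 is the terminal alkyne carbon and bears one hydrogen. C9 is the internal alkyne carbon and bears no hydrogen; its one further neighbour is a quaternary carbon. That quaternary carbon holds two methyl groups and an isopropyl group. The alkyne holds eight carbon atoms and no heteroatom, and the two fluorine atoms of the reaction both sit on C7. Neither molecule contains a ring.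

Reading the two sides of the reaction against each other, two bonds must form: C7-C1 and C7-C9. C7 is an atom of each new bond, and C1 and C9 are its two partners. C1-C9 drops from a triple bond to a double bond in the same step. No bond breaks as drawn and no atom is lost, and the product contains every atom of both molecules. The hydrogen on C1 and the quaternary carbon on C9 remain on those atoms as drawn.

New in the product is a three-membered ring of C1, C7 and C9 that holds the double bond C1-C9. C7 now bears four bonds: two to fluorine and two within the ring.

B3LYP-D3(BJ)/def2-SVP for energies, geometries and harmonic frequencies alike, ideal gases at 298.15 K and 1 atm each; in this class two molecules meet at the saddle point, and barriers count from the separated molecules. Added here are the changes in zero-point energy and thermal enthalpy and the entropy term, which is minus the temperature times the change in entropy. 5.5 kcal/mol in electronic energy, 17.0 kcal/mol in free energy: a correction of +11.5 kcal/mol. Two molecules become one unit at the saddle point, so free motion turns into vibration: the entropy term alone comes to +11.2 kcal/mol. 35 reactions counted for the class: a median correction of +11.8 kcal/mol, four in five between +10.7 kcal/mol and +12.3 kcal/mol; here it lies inside that range. Among these reactions a correction of +11.8 kcal/mol brought the electronic barrier to the one in free energy, within a margin of 1.1 kcal/mol, in at least four cases in five. Here: 5.5 kcal/mol plus 11.8 kcal/mol makes 17.3 kcal/mol, against 17.0 kcal/mol computed: 0.3 kcal/mol apart, inside the margin.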